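At the reactant end of the path two separate molecules lie side by side, and every bond is still as drawn. The larger partner is `C/[C:9](N)=[NH+:7]\[C-:4](C)C`. Its carbon C4 carries two methyl groups and a formal negative charge, the neighbouring nitrogen N7 carries a hydrogen and a formal positive charge, and N7 is drawn with a double bond to C9, which holds a methyl group and an amino group. The other partner is methanol, `O[CH3:3]`, whose carbon C3 bears the hydroxyl group and the hydrogen H3. The product is `C[CH:9](N)[NH:7][C:4](C)(C)[CH2:3]O`, a single open chain. Reading one drawing against the other gives the bond changes. C4-C3 forms, which joins the hydroxymethyl carbon to the carbon with the two methyl groups. C9-H3 forms, which places the hydrogen on the carbon between the two nitrogen atoms. C3-H3 breaks. The reacting atoms C4, N7, C9, H3 and C3 make up a ring of five atoms at the transition state. Several things are open. Does the hydrogen leave C3 while it arrives at C9, or are these separate events? Where in the stretch of bond changes does the transition state lie, and how high is it? How long is C4-C3 once the hydrogen rests on C9? Two conventions are needed for what comes next: charges are IAO charges and bond orders are Wiberg bond orders in the IAO basis, and energies are given in electronic energy at B3LYP-D3(BJ)/def2-SVP in the gas phase, unless something else is named, and a barrier is counted from the complex of the two partners. The hydrogen is the atom to look at at the top of the path, where it stands between its old carbon and its new one: 31% into the stretch of the path in which the bonds change, the electronic energy at B3LYP-D3(BJ)/def2-SVP in the gas phase stands at 40.9 kcal/mol above the complex of the two partners; C4-C3 is 2.53 Å long (bond order 0.27), C9-H3 is 1.41 Å long (0.48), C3-H3 is 1.46 Å long (0.46). As for the place of the saddle point, the transition state comes at 31% of the stretch of the path in which the bonds change. This height is the path's own barrier, a barrier in electronic energy above the complex of the two partners at B3LYP-D3(BJ)/def2-SVP in the gas phase that comes to 40.9 kcal/mol. A single-point energy on the same geometries yields a barrier in electronic energy above the complex of the two partners at ωB97M-V/def2-TZVP//B3LYP-D3(BJ)/def2-SVP in the gas phase that comes to 36.1 kcal/mol. On the question of the two bonds to hydrogen, along the path C9-H3 and C3-H3 change together. What remains to be looked at is the distance between the two carbon atoms C4 and C3 at the product end, with the position of H3 beside it: 96% into the stretch of the path in which the bonds change, the electronic energy at B3LYP-D3(BJ)/def2-SVP in the gas phase stands at 8.6 kcal/mol below the complex of the two partners; C4-C3 is 1.94 Å long (bond order 0.82), C9-H3 is 1.09 Å long (0.91), C3-H3 is 2.13 Å long (0.01).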